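Start with the bonds that have to be made and broken in `COC(=O)Cc1cccc[n:5]1.[CH2:3]1[O:4][O:1]1>>COC(=O)Cc1cccc[n+:5]1[O-:4].[CH2:3]=[O:1]`: N5-O4 forms, while O4-O1 and O4-C3 break. What does that leave you with? O4 departs from the three-membered ring of `[CH2:3]1[O:4][O:1]1` and ends up on the ring nitrogen N5 of `COC(=O)Cc1cccc[n:5]1`. In `COC(=O)Cc1cccc[n+:5]1[O-:4]` you can read a formal plus charge on N5 and a formal minus charge on O4. C3 and O1 remain bonded, and O1-C3 rises to a double bond in `C=O`. The ester side chain is drawn alike on both sides. As drawn, from left to right, this step is an oxidation of a pyridine at nitrogen to its N-oxide by a dioxirane.

The saddle point and the minima on both sides were optimised at B3LYP-D3(BJ)/def2-SVP, and every other level you meet today is a single point on those structures. Now put the open questions to yourself. How high is the barrier at the geometry's own level? What does each single-point level give for this saddle point? And how many kilocalories separate those numbers?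

Unless something else is named, barriers are counted from the separated molecules and given in electronic energy, in the gas phase, at B3LYP-D3(BJ)/def2-SVP. Take the geometry's own level: the calculation gives a 2.5 kcal/mol barrier above the separated molecules, in electronic energy at B3LYP-D3(BJ)/def2-SVP in the gas phase. What comes out for the first single-point level? That level yields a 16.1 kcal/mol barrier above the separated molecules, in electronic energy at M06-2X/6-311+G(d,p)//B3LYP-D3(BJ)/def2-SVP in the gas phase. The second single-point level brings a 19.5 kcal/mol barrier above the separated molecules, in electronic energy at M06-2X/def2-TZVP//B3LYP-D3(BJ)/def2-SVP in the gas phase.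

Now turn to the two ends of the step. You start again from the geometry's own level, with a reaction energy of -37.2 kcal/mol between the separate, relaxed molecules of the two sides, in electronic energy at B3LYP-D3(BJ)/def2-SVP in the gas phase. The first single-point level assigns a reaction energy of -31.3 kcal/mol between the separate, relaxed molecules of the two sides, in electronic energy at M06-2X/6-311+G(d,p)//B3LYP-D3(BJ)/def2-SVP in the gas phase. For the second, you have a reaction energy of -29.6 kcal/mol between the separate, relaxed molecules of the two sides, in electronic energy at M06-2X/def2-TZVP//B3LYP-D3(BJ)/def2-SVP in the gas phase.

Back to the barrier, then: how large is each shift? Take the levels in the same order. From B3LYP-D3(BJ)/def2-SVP to M06-2X/6-311+G(d,p)//B3LYP-D3(BJ)/def2-SVP the barrier, counted from the separated molecules, rises by 13.6 kcal/mol; both barriers are in electronic energy in the gas phase. And for the remaining level, from B3LYP-D3(BJ)/def2-SVP to M06-2X/def2-TZVP//B3LYP-D3(BJ)/def2-SVP the barrier, counted from the separated molecules, rises by 17.0 kcal/mol; both barriers are in electronic energy in the gas phase. Outside that comparison, ωB97M-V/def2-TZVP, which benchmarks usually find more accurate, gives this step a barrier of 15.9 kcal/mol and a reaction energy of -30.2 kcal/mol on the same geometries.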